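Look first at what sits around the reacting atoms in `C/[N:6]=[C:5](C(F)(F)F)/[CH:7]=[CH:4]\[O:9][SiH:3](C)C>>C[N:6](/[C:5](C(F)(F)F)=[CH:7]\[CH:4]=[O:9])[SiH:3](C)C`. On the left, N6 carries a methyl group and is double-bonded to C5, and C5 bears the trifluoromethyl group. C5 is joined to C7, C7 is double-bonded to C4, and C4 carries O9. O9 holds the silicon, Si3, which bears two methyl groups and one hydrogen. On the right, Si3 is bonded to N6, and O9 is the oxygen of a carbonyl on C4.

The step drawn here, read from left to right, is a 1,5-shift of a silyl group from oxygen to nitrogen.

The N6-Si3 bond forms and the O9-Si3 bond breaks. C5-C7 rises to a double bond, C4-O9 rises to a double bond, N6-C5 drops to a single bond and C7-C4 drops to a single bond.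

From the structures alone, what should this cost? The forecaster pictured one transition state with silicon bound to O9 and N6 at once. It reasoned that the price would lie in reorganising the pi system. The chain would have to take up a planar s-cis shape, and silicon would have to carry five bonds. The forecaster expected those costs to set the height of the barrier.

For the energy of the step, two effects should compete. A silicon-oxygen bond was thought to be stronger than a silicon-nitrogen bond. The forecaster expected that alone to make the transfer uphill. The forecaster argued that the nitrogen lone pair in the product would reach through the new double bond into a true carbonyl. It reasoned that a carbon-oxygen double bond should beat a carbon-nitrogen double bond, and that the trifluoromethyl group should trim the gain. The forecaster concluded that these gains would outweigh the bond lost, so the step should be exothermic.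

Now the height of the climb. Energies are given in electronic energy at ωB97M-V/def2-TZVP//B3LYP-D3(BJ)/def2-SVP in the gas phase, unless something else is named, and a barrier is counted from the reactant at its lowest located minimum. For this migration of silicon the calculation finds a barrier of 5.4 kcal/mol in electronic energy above the reactant at its lowest located minimum at ωB97M-V/def2-TZVP//B3LYP-D3(BJ)/def2-SVP in the gas phase. The blind forecast of 22.0 kcal/mol for the barrier in electronic energy above the reactant at its lowest located minimum at ωB97M-V/def2-TZVP//B3LYP-D3(BJ)/def2-SVP in the gas phase lies 16.6 kcal/mol over the calculated value.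

How much does that number depend on the method? The geometries stay fixed while the energy is worked out again. On the geometries optimised at B3LYP-D3(BJ)/def2-SVP, the saddle point's and those of the minima on both sides, the barrier in electronic energy above the reactant at its lowest located minimum in the gas phase comes to 4.9 kcal/mol at B3LYP-D3(BJ)/def2-SVP, 6.1 kcal/mol at B3LYP/6-31G(d), 6.6 kcal/mol at ωB97X-D/6-311+G(d,p), 5.3 kcal/mol at ωB97X-D/def2-SVP and 5.4 kcal/mol at ωB97M-V/def2-TZVP. Three of those values can also be set beside the one from the optimisation itself. In electronic energy in the gas phase, the change from B3LYP-D3(BJ)/def2-SVP to B3LYP/6-31G(d)//B3LYP-D3(BJ)/def2-SVP raises the barrier, counted from the reactant at its lowest located minimum, by 1.1 kcal/mol. Next, in electronic energy in the gas phase, the change from B3LYP-D3(BJ)/def2-SVP to ωB97X-D/6-311+G(d,p)//B3LYP-D3(BJ)/def2-SVP raises the barrier, counted from the reactant at its lowest located minimum, by 1.7 kcal/mol. Last, in electronic energy in the gas phase, the change from B3LYP-D3(BJ)/def2-SVP to ωB97X-D/def2-SVP//B3LYP-D3(BJ)/def2-SVP moves the barrier, counted from the reactant at its lowest located minimum, by 0.4 kcal/mol, which counts as about the same.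

That leaves the destination of the step, the silyl amine `CN(/C(=C\C=O)C(F)(F)F)[SiH](C)C`. The step carries a 1.8 kcal/mol reaction energy in electronic energy between the minima at the two ends of the path at ωB97M-V/def2-TZVP//B3LYP-D3(BJ)/def2-SVP in the gas phase. Beside it stands a 0.3 kcal/mol reaction energy in electronic energy between the minima at the two ends of the path at B3LYP-D3(BJ)/def2-SVP in the gas phase. The calculation also supplies a 1.8 kcal/mol reaction energy in electronic energy between the separate, relaxed molecules of the two sides at ωB97M-V/def2-TZVP//B3LYP-D3(BJ)/def2-SVP in the gas phase. The blind forecast of -3.0 kcal/mol for the reaction energy in electronic energy between the separate, relaxed molecules of the two sides at ωB97M-V/def2-TZVP//B3LYP-D3(BJ)/def2-SVP in the gas phase lies 4.8 kcal/mol under the calculated value.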